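The bonds in this step change in a ring of five reacting atoms at the saddle point, and the labels on the reaction as drawn name them: `C[C:2]#[N+:1][O-:6].C/[CH:3]=[N:7]/C>>C[C:2]1=[N:1][O:6][C@@H:3](C)[N:7]1C`. The step drawn here, read from left to right, is a 1,3-dipolar cycloaddition of a nitrile oxide to an imine. When I walk round that ring, I read C2, N1, O6, C3, N7, then back to C2. Three of those atoms come from one molecule and two from the other.

The three-atom partner is the nitrile oxide, `C[C:2]#[N+:1][O-:6]`. C2 is its carbon, joined to N1 by a triple bond. N1 carries the formal plus charge, O6 carries the formal minus charge, and a single bond links the two. C2 bears a methyl group as its one substituent.

The two-atom partner is the imine, `C/[CH:3]=[N:7]/C`. C3 is its carbon, joined to N7 by a double bond. C3 bears a methyl group and a hydrogen, and N7 bears a methyl group.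

Now the bookkeeping, the way I would do it on a reaction scheme. Two new bonds join the molecules. C2-N7 forms between the carbon of the nitrile oxide and the nitrogen of the imine. O6-C3 forms between the oxygen of the nitrile oxide and the carbon of the imine. Nothing falls off, and every atom keeps the neighbours it started with. C2-N1 goes from the triple bond of the nitrile oxide to a double bond in the product. N7-C3 drops to a single bond. N1-O6 is drawn as a single bond on both sides of the arrow, and the formal charges on N1 and O6 are gone from the product as drawn.

The product is `C[C:2]1=[N:1][O:6][C@@H:3](C)[N:7]1C`, a neutral ring compound. C2 now has its double bond to N1 and a single bond to N7. O6 bridges N1 and C3. C3 has four different neighbours, namely O6, N7, a methyl group and a hydrogen, and it is drawn as one defined stereocentre. Around the ring the substituents are methyl on C2, methyl and hydrogen on C3 and methyl on N7, while N1 and O6 carry ring bonds alone.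

A bond's progress is the share made of its change in Wiberg bond order from end to end of the path; the energies, electronic, in the gas phase, at B3LYP-D3(BJ)/def2-SVP, count from the complex of the two partners. 15.8 kcal/mol is the barrier, -32.9 kcal/mol the reaction energy. At the saddle point C2-N7 measures 2.02 Å (bond order 0.33) and O6-C3 measures 2.45 Å (bond order 0.17). There the two forming bonds have come 24% of their way on the mean; in its class, 35 steps computed alike, the median is 24% and eight of ten lie between 20% and 27%: this step lies inside that span. Of these steps the half with a reaction energy of -33.2 kcal/mol or under has its saddle points at a median of 23%, the other half at 25%: in this class the bonds have come less far at the saddle points of the more downhill steps; this step is of the less downhill half. Taken class by class, 154 classes computed alike: the classes' saddle points lie at a median of 26% in the third with the most downhill median reaction energies (-108.0 kcal/mol to -35.0 kcal/mol), 39% in the middle third, 51% in the third at the uphill end (-10.0 kcal/mol to +38.3 kcal/mol); this step's class, at -33.2 kcal/mol, belongs to the middle third; for related steps textbooks know this direction, the more downhill the earlier the saddle point, as the Hammond postulate. A next step of this step's class has 4 points to allow for around the class's median: eight of ten or more of its steps keep within that; less far the more downhill that next step is.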